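What does "the barrier" of a reaction step really mean, and how high is it for this one?

Let us begin with the drawing, `CC[N+:8](=[CH2:2])[O-:6].C[C:7](C)=[CH:1]CC#N>>CC[N:8]1[CH2:2][C@@H:1](CC#N)[C:7](C)(C)[O:6]1`. On the left, the positively charged N8 carries an ethyl group and is joined to the methylene end C2 and to the negatively charged O6. In the alkene, C7 bears two methyl groups, while C1 bears one hydrogen and a cyanomethyl chain. As drawn, from left to right, this step is a 1,3-dipolar cycloaddition of a nitrone to an alkene. C2-C1 forms and O6-C7 forms. C2-N8 drops to a single bond, and C1-C7 drops to a single bond. The product holds a ring of five atoms: N8, C2, C1, C7 and O6.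

Before any calculation, what might one predict from these structures? The forecaster reasoned that a small nitrone with an ethyl on nitrogen should be a rather reactive dipole. The two methyl groups on C7 were expected to raise the barrier somewhat. The forecaster argued that trading two pi bonds for two sigma bonds should make the step strongly downhill. It also expected the same methyl groups to trim that energy slightly.

Now for the numbers. The level is ωB97M-V/def2-TZVP//B3LYP-D3(BJ)/def2-SVP in the gas phase, the energies are given in electronic energy and a barrier is counted from the separated molecules, unless something else is named. The calculation gives an 11.2 kcal/mol barrier in electronic energy above the separated molecules at ωB97M-V/def2-TZVP//B3LYP-D3(BJ)/def2-SVP in the gas phase. On the barrier, the blind forecast of 15.0 kcal/mol for the barrier in electronic energy above the separated molecules at ωB97M-V/def2-TZVP//B3LYP-D3(BJ)/def2-SVP in the gas phase was 3.8 kcal/mol too high.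

Take another zero, and the same saddle point carries a 20.3 kcal/mol barrier in electronic energy above the complex of the two partners at ωB97M-V/def2-TZVP//B3LYP-D3(BJ)/def2-SVP in the gas phase. Counted from the complex of the two partners the barrier in electronic energy at B3LYP-D3(BJ)/def2-SVP in the gas phase is 12.1 kcal/mol higher than counted from the separated molecules. The depth of the complex is no sharp number here: in a double-zeta basis close partners borrow each other's basis functions, and that lowers both the complex and the transition state by a few kcal/mol against the separated molecules.

Now go back to the separated molecules as the zero, and vary the method of the energy while the structures stay put. Keeping the structures of the saddle point and of the minima on both sides as B3LYP-D3(BJ)/def2-SVP gave them, the barrier in electronic energy above the separated molecules in the gas phase is 5.6 kcal/mol at B3LYP-D3(BJ)/def2-SVP, 7.4 kcal/mol at M06-2X/6-31G(d), 12.3 kcal/mol at M06-2X/def2-TZVP, 13.3 kcal/mol at ωB97X-D/def2-TZVP and 11.2 kcal/mol at ωB97M-V/def2-TZVP. Set against the geometry's own level, in electronic energy in the gas phase, the change from B3LYP-D3(BJ)/def2-SVP to M06-2X/6-31G(d)//B3LYP-D3(BJ)/def2-SVP raises the barrier, counted from the separated molecules, by 1.8 kcal/mol. Repeating that comparison, in electronic energy in the gas phase, the change from B3LYP-D3(BJ)/def2-SVP to M06-2X/def2-TZVP//B3LYP-D3(BJ)/def2-SVP raises the barrier, counted from the separated molecules, by 6.7 kcal/mol. In electronic energy in the gas phase, the change from B3LYP-D3(BJ)/def2-SVP to ωB97X-D/def2-TZVP//B3LYP-D3(BJ)/def2-SVP raises the barrier, counted from the separated molecules, by 7.7 kcal/mol.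

The surroundings come last, with two continuum models for each of two solvents. Going from the gas phase to a conductor-like polarizable continuum model of toluene at B3LYP-D3(BJ)/def2-SVP, in electronic energy, raises the barrier, counted from the separated molecules, by 2.2 kcal/mol, and going from the gas phase to the SMD (solvation model based on density) continuum model of toluene at B3LYP-D3(BJ)/def2-SVP, in electronic energy, raises the barrier, counted from the separated molecules, by 2.7 kcal/mol. Next, going from the gas phase to a conductor-like polarizable continuum model of acetonitrile at B3LYP-D3(BJ)/def2-SVP, in electronic energy, raises the barrier, counted from the separated molecules, by 4.0 kcal/mol, and going from the gas phase to the SMD (solvation model based on density) continuum model of acetonitrile at B3LYP-D3(BJ)/def2-SVP, in electronic energy, raises the barrier, counted from the separated molecules, by 3.7 kcal/mol.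

Where does the step lead once the ring has closed? This step has a -17.9 kcal/mol reaction energy in electronic energy between the minima at the two ends of the path at B3LYP-D3(BJ)/def2-SVP in the gas phase. It also has a -24.7 kcal/mol reaction energy in electronic energy between the minima at the two ends of the path at ωB97M-V/def2-TZVP//B3LYP-D3(BJ)/def2-SVP in the gas phase. The calculation finds a -37.3 kcal/mol reaction energy in electronic energy between the separate, relaxed molecules of the two sides at ωB97M-V/def2-TZVP//B3LYP-D3(BJ)/def2-SVP in the gas phase. The blind forecast of -33.0 kcal/mol for the reaction energy in electronic energy between the separate, relaxed molecules of the two sides at ωB97M-V/def2-TZVP//B3LYP-D3(BJ)/def2-SVP in the gas phase was 4.3 kcal/mol too high.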